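On the azide `[N-:5]=[N+:6]=[N:8]c1ccc(Cl)cc1`, the chlorinated aryl ring sits on N8, and N5 is the bare terminal nitrogen. This azide is the same in both reactions. Its partner is `C=CCC#N` in the cyanomethyl member and `C=CC` in the methyl member. Labelled, the cyanomethyl reaction is drawn as `Clc1ccc([N:8]=[N+:6]=[N-:5])cc1.N#CC[CH:2]=[CH2:1]>>N#CC[C@H:2]1[N:5]=[N:6][N:8](c2ccc(Cl)cc2)[CH2:1]1`. In each alkene, C1 is a terminal methylene with no group on it, and C2 carries the group that varies. N8-C1 and N5-C2 are the two bonds that form. The one change therefore stands on a reacting atom: C2 holds either a plain methyl group or a methylene bearing a cyano group, and that cyano group is one saturated carbon away from C2.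

From these structures the forecaster reasoned that the methylene would keep the cyano group out of conjugation with the double bond. The forecaster expected its effect to be inductive and electrostatic. The forecaster argued that the frontier orbital effects of such a group would nearly cancel. The forecaster pictured the polar side chain making attractive electrostatic and dispersive contacts as the new bonds formed. A methyl group was thought to gain little from its weak donation. The forecaster expected the cyanomethyl member to have the lower barrier, driven by those contacts. The forecaster also guessed how wide the gap between the two barriers would be.

Energies are given in electronic energy at ωB97M-V/def2-TZVP//B3LYP-D3(BJ)/def2-SVP in the gas phase and a barrier is counted from the separated molecules, unless something else is named. On the two barriers: the blind forecast that the cyanomethyl member would have the lower barrier holds: the barrier in electronic energy above the separated molecules at ωB97M-V/def2-TZVP//B3LYP-D3(BJ)/def2-SVP in the gas phase for the cyanomethyl member, 17.9 kcal/mol, is lower than that for the methyl member, 20.0 kcal/mol. The blind forecast of 1.3 kcal/mol for the gap by which the cyanomethyl member would lie below the other, both barriers taken in electronic energy above the separated molecules at ωB97M-V/def2-TZVP//B3LYP-D3(BJ)/def2-SVP in the gas phase, came out 0.8 kcal/mol too small, which counts as a hit. With the cyano group on the side chain, the barrier in electronic energy above the separated molecules at ωB97M-V/def2-TZVP//B3LYP-D3(BJ)/def2-SVP in the gas phase of the cyanomethyl member lies 2.1 kcal/mol below that of the methyl member.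

Next come the two forming bonds, N5-C2 on the atom that carries the group and N8-C1 on the terminal carbon. At the transition state, the reacting atoms of each member form a ring of five atoms. By bond order is meant the Wiberg bond order in the IAO basis, at B3LYP-D3(BJ)/def2-SVP. How far has each of these bonds come, and how evenly do they change? The two members are about the same in the mean share of their change in bond order that the two forming bonds have made, the share of its change in bond order that N8-C1 has made, the share of its change in bond order that N5-C2 has made and the synchronicity, all at the transition state. And where on the path does the saddle point stand? The transition state is early in both members.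

Where does the step end? Each product is drawn with a closed ring of five atoms, `N#CC[C@@H:2]1[CH2:1][N:8](c2ccc(Cl)cc2)[N:6]=[N:5]1` for the cyanomethyl member and `C[C@H:2]1[CH2:1][N:8](c2ccc(Cl)cc2)[N:6]=[N:5]1` for the methyl member. In that ring, C1-C2 drops to a single bond, and N8-N6 drops to a single bond as well. The reaction energy in electronic energy between the separate, relaxed molecules of the two sides at ωB97M-V/def2-TZVP//B3LYP-D3(BJ)/def2-SVP in the gas phase for the methyl member, -31.7 kcal/mol, and that for the cyanomethyl member, -31.3 kcal/mol, are about the same.

And how do the two members stand at the level of the geometries? The barrier in electronic energy above the separated molecules at B3LYP-D3(BJ)/def2-SVP in the gas phase for the cyanomethyl member, 11.8 kcal/mol, is lower than that for the methyl member, 13.8 kcal/mol.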